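`C[C:4]#[N+:5][N-:3]/[CH:1]=[N:9]/c1ccccc1Cl`

One bond has to be made, C4-N9, and no atom leaves its partner in the reaction as drawn: `C[C:4]#[N+:5][N-:3]/[CH:1]=[N:9]/c1ccccc1Cl>>C[c:4]1[n:5][n:3][cH:1][n:9]1-c1ccccc1Cl`. As drawn, from left to right, this step is a ring closure of an N-imidoyl nitrile imine to a 4H-1,2,4-triazole. The reactant is an open chain with a methyl group on C4. C4 is triple-bonded to N5, which carries a formal positive charge, and N5 is joined to N3, which carries a formal negative charge. N3 has a single bond to C1, a carbon bearing one hydrogen, and C1 has a double bond to N9. N9 carries a chlorophenyl group, with the chlorine on the ring carbon next to the one bonded to N9. The new bond closes C4, N5, N3, C1 and N9 into a ring. The product carries no formal charges, and its ring holds three nitrogens and two carbons. In a Kekulé drawing of the product, C4-N5, triple in the reactant, is a double bond. C1-N9 drops to a single bond. N3-C1 rises to a double bond. N9 in the product is bonded to three carbons: C4, C1 and the attached carbon of the chlorophenyl ring. The two levels differ in how the energy is computed, not in the structures: the geometries are those of B3LYP-D3(BJ)/def2-SVP; reaction energies are differences between the reactant and the product, each at its lowest located minimum; the comparison is of electronic energies in the gas phase. At B3LYP-D3(BJ)/def2-SVP this step's reaction energy is -48.9 kcal/mol; at ωB97M-V/def2-TZVP it is -56.0 kcal/mol, a shift of -7.1 kcal/mol. In this class, with 65 steps counted, the median shift is -7.5 kcal/mol, with eight of ten between -8.4 kcal/mol and -6.3 kcal/mol; not among those counted, this step lies inside that span. For a further step of this class, take 7.5 kcal/mol off its reaction energy at B3LYP-D3(BJ)/def2-SVP to estimate the one at ωB97M-V/def2-TZVP; 1.2 kcal/mol is the margin (how far that span reaches from its median); it is the shift's spread that the margin measures: how near either level comes to the true value is another matter. Applied to this step, the rule turns -48.9 kcal/mol into -56.4 kcal/mol (less 7.5 kcal/mol), against -56.0 kcal/mol at ωB97M-V/def2-TZVP; the difference, 0.4 kcal/mol, is inside the margin; the rule aside, 7.1 kcal/mol separates the value at B3LYP-D3(BJ)/def2-SVP from the value at ωB97M-V/def2-TZVP.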